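A: The forecaster's first thought on seeing the structures went to the silyl group on the methylene carbon: `N#Cc1ccc([C:1](=[O:3])[CH2:7][SiH3:9])cc1>>N#Cc1ccc([C:1]([O:3][SiH3:9])=[CH2:7])cc1`. It reasoned that silicon would swing across to the carbonyl oxygen.

B: Read the drawing for me before we go on.

A: On the left, C1 is bonded to the aryl ring, to C7, and to O3 by a double bond. The aryl ring carries the cyano group opposite C1. C7 is a methylene carbon, and Si9 is bonded to it. On the right, Si9 is bonded to O3, and C7 is a methylene end doubly bonded to C1. Si9-O3 forms and Si9-C7 breaks. C7-C1 rises to a double bond and C1-O3 drops to a single bond.

B: The step drawn here, read from left to right, is a 1,3-shift of a silyl group from carbon to oxygen.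

A: Now the forecaster's view of the energy. The forecaster reasoned that silicon binds oxygen much more strongly than carbon. It concluded that this would more than pay for trading the carbon-oxygen double bond for a carbon-carbon double bond, so the step should run clearly downhill.

B: And the height of the pass?

A: The forecaster pictured silicon sitting between C7 and O3 for a moment. It thought silicon would tolerate that hypervalent arrangement well. It also thought the orbital picture of the shift would be less than ideal. The cyano group should help. The forecaster mistakenly reasoned that enolate-like negative charge on the carbon-carbon-oxygen fragment would spread into the ring and the cyano group; the ring sits on the fragment's middle atom, C1, where it cannot take up that charge by resonance. Silicon would meanwhile be partly cationic. From these points the forecaster guessed a figure for the barrier.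

B: What shape did it give the transition state?

A: The forecaster reasoned that a step running downhill should have a transition state that is not very late. It expected silicon to stay within bonding reach of C7. It also expected silicon to be engaged with O3 already. The Si9-C7 bond should be stretched from its normal value, and the Si9-O3 bond should still be longer than in the product. The forecaster concluded that the arrangement would be balanced and central. It guessed a length for each of the two bonds.

B: Then to the calculation. How high is the climb?

A: Unless something else is named, barriers are counted from the reactant at its lowest located minimum and given in electronic energy, in the gas phase, at M06-2X/def2-TZVP//B3LYP-D3(BJ)/def2-SVP. The calculation gives a barrier of 28.0 kcal/mol above the reactant at its lowest located minimum, in electronic energy at M06-2X/def2-TZVP//B3LYP-D3(BJ)/def2-SVP in the gas phase. The blind forecast of 27.0 kcal/mol for the barrier in electronic energy above the reactant at its lowest located minimum at M06-2X/def2-TZVP//B3LYP-D3(BJ)/def2-SVP in the gas phase proved 1.0 kcal/mol too low, which counts as a hit.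

B: And the energy of the whole step?

A: The step carries a -11.1 kcal/mol reaction energy between the reactant and the product, each at its lowest located minimum, in electronic energy at M06-2X/def2-TZVP//B3LYP-D3(BJ)/def2-SVP in the gas phase.

B: Now the bond that breaks. What are its lengths?

A: The optimised structures carry Si9-C7 measuring 1.90 Å at the reactant end of the path and Si9-C7 measuring 2.25 Å at the transition state. On that bond, the forecast of 2.30 Å for Si9-C7 proved 0.05 Å too long, which counts as a hit.

B: And the bond that forms?

A: Computed, it shows Si9-O3 measuring 1.69 Å at the product end of the path and Si9-O3 measuring 1.93 Å at the transition state. The forecast of 2.00 Å for Si9-O3 proved 0.07 Å too long, which counts as a hit.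

B: What do the bond orders add?

A: The bond orders are of Wiberg's kind, in the IAO basis and the charges are IAO charges, at B3LYP-D3(BJ)/def2-SVP. The calculation has an Si9-O3 bond order of 0.44 at the transition state and an Si9-C7 bond order of 0.42. The carbon and oxygen frame shows a C7-C1 bond order of 1.34 and a C1-O3 bond order of 1.35.

B: Which charges go with that?

A: Silicon carries 0.64 e on Si9 at the reactant end of the path and 0.76 e on Si9 at the transition state. The oxygen carries -0.40 e on O3 at the reactant end of the path and -0.50 e on O3 at the transition state. The methylene carbon carries -0.57 e on C7 at the reactant end of the path and -0.52 e on C7 at the transition state.

B: How does the path run?

A: Along the path the bonds change in one stage.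

B: How far have the two silicon bonds come?

A: Si9-O3 stands at 56% of its change in bond order at the transition state, and Si9-C7 stands at 54% of its change in bond order. The two forming and breaking bonds have made 55% of their change in bond order on average.

B: And the look of the transition state?

A: The blind forecast that the transition state would be central holds: the transition state is central.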